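Note to self: keep in view the ring of five reacting atoms at the saddle point of `C/[N:2]=[N+:7](\C)[N-:4]c1ccccc1.FC(F)(F)[C:1]#[CH:9]>>C[N:2]1[N:7](C)[N:4](c2ccccc2)[C:1](C(F)(F)F)=[CH:9]1`. Three of the five are the nitrogen chain of `C/[N:2]=[N+:7](\C)[N-:4]c1ccccc1`: N2 with a methyl group, N7 with a methyl group and the formal plus charge, and N4 with the phenyl group and the formal minus charge. The other two are the alkyne carbons of `[CH:9]#[C:1]C(F)(F)F`: C1 carries the trifluoromethyl group and C9 carries a hydrogen. As drawn, from left to right, this step is a 1,3-dipolar cycloaddition of an azimine to an alkyne. Reading the two sides as drawn, N2-C9 forms and N4-C1 forms. N2-N7 drops to a single bond. C9-C1 is drawn triple on the left and double on the right.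

The saddle point and the minima on both sides were optimised at B3LYP-D3(BJ)/def2-SVP, and every other level in these notes is a single point on those geometries. How high is the barrier at the geometry's own level, and how far does the number differ at each other level? What about the reaction energy?

For the conventions: what follows is electronic energy at B3LYP-D3(BJ)/def2-SVP in the gas phase wherever nothing else is named, with each barrier counted from the separated molecules. The calculation has a barrier of 3.5 kcal/mol in electronic energy above the separated molecules at B3LYP-D3(BJ)/def2-SVP in the gas phase. The step as drawn comes with a -70.8 kcal/mol reaction energy in electronic energy between the separate, relaxed molecules of the two sides at B3LYP-D3(BJ)/def2-SVP in the gas phase.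

First stop, a change of basis set alone: here the step has a barrier of 3.2 kcal/mol in electronic energy above the separated molecules at B3LYP-D3(BJ)/6-31G(d)//B3LYP-D3(BJ)/def2-SVP in the gas phase. Its reaction energy is a -69.5 kcal/mol reaction energy in electronic energy between the separate, relaxed molecules of the two sides at B3LYP-D3(BJ)/6-31G(d)//B3LYP-D3(BJ)/def2-SVP in the gas phase. Against the starting level, in electronic energy in the gas phase, the change from B3LYP-D3(BJ)/def2-SVP to B3LYP-D3(BJ)/6-31G(d)//B3LYP-D3(BJ)/def2-SVP moves the barrier, counted from the separated molecules, by 0.3 kcal/mol, which counts as about the same.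

Next comes that basis set with the dispersion correction left off the functional, and the step stands at a barrier of 11.3 kcal/mol in electronic energy above the separated molecules at B3LYP/6-31G(d)//B3LYP-D3(BJ)/def2-SVP in the gas phase. For the two sides, the entry is a -61.5 kcal/mol reaction energy in electronic energy between the separate, relaxed molecules of the two sides at B3LYP/6-31G(d)//B3LYP-D3(BJ)/def2-SVP in the gas phase. As a shift, in electronic energy in the gas phase, the change from B3LYP-D3(BJ)/def2-SVP to B3LYP/6-31G(d)//B3LYP-D3(BJ)/def2-SVP raises the barrier, counted from the separated molecules, by 7.8 kcal/mol.

Now another functional on that basis set: what comes out is a barrier of 5.2 kcal/mol in electronic energy above the separated molecules at M06-2X/6-31G(d)//B3LYP-D3(BJ)/def2-SVP in the gas phase. The two sides stand at a -74.8 kcal/mol reaction energy in electronic energy between the separate, relaxed molecules of the two sides at M06-2X/6-31G(d)//B3LYP-D3(BJ)/def2-SVP in the gas phase. Set against the starting level, in electronic energy in the gas phase, the change from B3LYP-D3(BJ)/def2-SVP to M06-2X/6-31G(d)//B3LYP-D3(BJ)/def2-SVP raises the barrier, counted from the separated molecules, by 1.7 kcal/mol.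

Two basis sets remain, both with one further functional. On the first, the step has a barrier of 7.7 kcal/mol in electronic energy above the separated molecules at ωB97X-D/6-311+G(d,p)//B3LYP-D3(BJ)/def2-SVP in the gas phase. For the whole step, the entry is a -70.2 kcal/mol reaction energy in electronic energy between the separate, relaxed molecules of the two sides at ωB97X-D/6-311+G(d,p)//B3LYP-D3(BJ)/def2-SVP in the gas phase. As a shift, in electronic energy in the gas phase, the change from B3LYP-D3(BJ)/def2-SVP to ωB97X-D/6-311+G(d,p)//B3LYP-D3(BJ)/def2-SVP raises the barrier, counted from the separated molecules, by 4.2 kcal/mol.

On the second, the saddle point stands at a barrier of 10.6 kcal/mol in electronic energy above the separated molecules at ωB97X-D/def2-TZVP//B3LYP-D3(BJ)/def2-SVP in the gas phase. The two sides come to a -67.5 kcal/mol reaction energy in electronic energy between the separate, relaxed molecules of the two sides at ωB97X-D/def2-TZVP//B3LYP-D3(BJ)/def2-SVP in the gas phase. Finally, for this entry in my notes, in electronic energy in the gas phase, the change from B3LYP-D3(BJ)/def2-SVP to ωB97X-D/def2-TZVP//B3LYP-D3(BJ)/def2-SVP raises the barrier, counted from the separated molecules, by 7.1 kcal/mol.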